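`FC(F)(F)[C@@H:8]1[CH:3]=[CH:9][O:2]1>>FC(F)(F)/[CH:8]=[CH:3]\[CH:9]=[O:2]`

`C[Si](C)(C)[C@H:8]1[CH:3]=[CH:9][O:2]1>>C[Si](C)(C)/[CH:8]=[CH:3]\[CH:9]=[O:2]`

The two reactions drawn here belong to one class: read from left to right, each is a four-electron ring opening of a 2H-oxete.

One change between the two structures: the group on C8 is trifluoromethyl in the trifluoromethyl member and trimethylsilyl in the trimethylsilyl member. Each reactant is a four-membered ring of one oxygen and three carbons, with one double bond in the ring. Going round it, O2 is bonded to C8 and C9, C9 is double-bonded to C3, and C3 is bonded to C8. C8 is the saturated ring carbon and carries a hydrogen and the group. In both reactions as drawn, O2-C8 breaks and no new bond forms. O2-C9 rises to a double bond, C3-C8 rises to a double bond, and C9-C3 drops to a single bond. Worth noting for later: the group sits directly on C8, an atom that loses a bond. Products: open-chain enals, with C9 as the aldehyde carbon and the group and C9 cis across C3-C8.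

Two barriers that lie 1.0 kcal/mol or less apart count as too close to call; every barrier below is computed at B3LYP-D3(BJ)/def2-SVP in the gas phase; either member's barrier starts from the reactant at its lowest located minimum; the geometries come from B3LYP-D3(BJ)/def2-SVP for both kinds of energy, the harmonic frequencies from the same level; the free energies are for 298.15 K, each molecule taken as an ideal gas at 1 atm.

In electronic energy the calculation gives 29.9 kcal/mol for the trifluoromethyl member and 23.8 kcal/mol for the trimethylsilyl member: the trimethylsilyl member has the lower barrier, by 6.1 kcal/mol.

In free energy the barrier is 28.4 kcal/mol for the trifluoromethyl member and 22.5 kcal/mol for the trimethylsilyl member: the two lie 5.9 kcal/mol apart, and the trimethylsilyl member has the lower barrier.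

Between electronic energy and free energy the two barriers move by -1.5 kcal/mol (the trifluoromethyl member) and -1.3 kcal/mol (the trimethylsilyl member); with its sign, as the trimethylsilyl member's barrier less the trifluoromethyl member's, the gap reads -6.1 kcal/mol and then -5.9 kcal/mol: a move of 0.2 kcal/mol.

Among 368 counted pairs that 264 reactions of the class form, a single barrier moves by a median of 1.9 kcal/mol, the gap of a pair by a median of 0.4 kcal/mol, signs left aside; eight of ten gaps stay within 1.0 kcal/mol; 296 of the pairs have a gap that is called in electronic energy: in free energy the order is kept in 282 of these, turned round in none and too close to call in 14; the count takes in this pair too.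

For a further pair of this class, the gap in electronic energy stands for the gap in free energy, give or take 1.0 kcal/mol in eight cases of ten; the barriers themselves move at least twice as far: 1.9 kcal/mol in the median against 0.4 kcal/mol; what is counted is what the change of the kind of energy does to a pair's gap, not the error of the harmonic treatment.

This pair's gap moves by 0.2 kcal/mol, within the allowance of 1.0 kcal/mol; and the order stands: the lower barrier is the trimethylsilyl member's in electronic energy and in free energy.

How often such an estimate holds was counted on some computed cases of the class; for further cases it may hold less often.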